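Which bonds change between which labelled atoms in `C1CO[B:8]([CH2:2][CH:3]=[CH2:5])O1.c1csc([CH:1]=[O:4])c1>>c1csc([C@H:1]([CH2:5][CH:3]=[CH2:2])[O:4][B:8]2OCCO2)c1`, where C5-C1 and B8-O4 have to be made and C2-B8 has to be broken?

As drawn, from left to right, this step is an allylboration of an aldehyde.

The boron compound `[CH2:5]=[CH:3][CH2:2][B:8]1OCCO1` holds B8 in a five-membered ring made up of B8, two oxygen atoms and two methylene carbons. B8 has three neighbours: those two ring oxygens and C2. C2 is a methylene carbon joined to C3, which bears one hydrogen and is double-bonded to the methylene end C5. The aldehyde `[O:4]=[CH:1]c1cccs1` has C1 bearing one hydrogen, double-bonded to O4 and joined to a thiophene ring at the carbon next to sulfur.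

Two bonds form. C5-C1 forms between the methylene end of the allyl group and the aldehyde carbon. B8-O4 forms between boron and the aldehyde oxygen. One bond breaks: C2-B8 is lost. In the allyl group, C3-C2 rises to a double bond and C5-C3 drops to a single bond. In the aldehyde group, O4-C1 drops to a single bond. At the saddle point, C1, O4, B8, C2, C3 and C5 form a ring of six atoms in a chair shape.

In the product `[CH2:2]=[CH:3][CH2:5][C@H:1]([O:4][B:8]1OCCO1)c1cccs1`, C1 is a stereocentre bearing hydrogen, the thiophene ring, O4 and C5. C5 is a methylene carbon joined to C1 and C3, C2 is the new methylene end of the double bond, and B8 bears O4 and the two ring oxygens.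

On geometries from B3LYP-D3(BJ)/def2-SVP throughout: electronic energies in the gas phase, with barriers from the separated molecules.

Between M06-2X/def2-TZVP and ωB97M-V/def2-TZVP this step's barrier moves by +2.3 kcal/mol: from 8.5 kcal/mol to 10.8 kcal/mol.

In its class, 56 steps computed alike, the same change comes to +2.2 kcal/mol in the median and to between +1.6 kcal/mol and +3.0 kcal/mol in eight of ten: this step lies inside that span.

Add the class's median to a barrier at M06-2X/def2-TZVP: in eight of ten or more of these steps the sum lay within 0.8 kcal/mol of the barrier at ωB97M-V/def2-TZVP; on a next step of the class allow for as much.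

On this step itself 8.5 kcal/mol with the median added gives 10.7 kcal/mol, 0.1 kcal/mol from the 10.8 kcal/mol at ωB97M-V/def2-TZVP: within that allowance.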